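Question: which bonds does the step `C=CC[N+:6](=[CH2:8])[O-:1].C/[CH:4]=[CH:5]/C>>C=CC[N:6]1[CH2:8][C@@H:4](C)[C@H:5](C)[O:1]1` have to make and break?

As drawn, from left to right, this step is a 1,3-dipolar cycloaddition of a nitrone to an alkene.

Two bonds have to be made, C8-C4 and O1-C5. C8-N6 drops to a single bond, and C4-C5 drops to a single bond. The left side holds two molecules. The nitrone is `C=CC[N+:6](=[CH2:8])[O-:1]`: C8 is a methylene end, joined by a double bond to N6, and an allyl group sits on N6. In this molecule N6 carries the formal positive charge and O1 the formal negative charge. The alkene is `C/[CH:4]=[CH:5]/C`: C4 and C5 are the two carbons of its double bond, each bears one methyl group, and the two methyl groups are drawn trans. The right side holds one molecule, `C=CC[N:6]1[CH2:8][C@@H:4](C)[C@H:5](C)[O:1]1`, an isoxazolidine, whose ring of five atoms is closed by the two new bonds. The new C8-C4 bond joins the methylene carbon to a carbon that bears a methyl group, and the new O1-C5 bond joins the oxygen to the other carbon that bears a methyl group. The product is drawn with no formal charge on N6 or O1, and with C4 and C5 as stereocentres.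

Each reaction energy is the difference between the separate, relaxed molecules of the two sides: what the product side has, less what the reactant side has; the geometries, the harmonic frequencies and the energies all come from one level, B3LYP-D3(BJ)/def2-SVP in the gas phase; the class is one in which two molecules become one; each species counts as an ideal gas at 1 atm, 298.15 K. In electronic energy the reaction energy is -31.8 kcal/mol, in free energy -14.9 kcal/mol: this step's correction comes to +16.9 kcal/mol. By itself the entropy term is +13.7 kcal/mol: of two molecules' translation and rotation only one molecule's is left in the product; zero-point energy and thermal enthalpy make up the other +3.2 kcal/mol of the correction. Whatever the class, over 22,021 computed steps in which two molecules become one, the largest with 28 non-hydrogen atoms, the corrections have their median at +18.1 kcal/mol; +16.1 kcal/mol to +19.7 kcal/mol holds four in five; without a class to go by, the estimate is the electronic reaction energy plus 18.1 kcal/mol, give or take 2.0 kcal/mol. The margin is too narrow for some kinds of joining, though, whose correction is only about 15 kcal/mol. Narrowed to this class (493 counted steps) the median correction is +17.5 kcal/mol and four in five fall between +16.6 kcal/mol and +18.5 kcal/mol; the step told here stands inside that range. With the class known, add 17.5 kcal/mol to a further step's electronic reaction energy to get the one in free energy, with a margin of 1.0 kcal/mol, that range's farthest reach from its median; such a margin covers the correction alone and says nothing of how accurate either reaction energy is. Worked on this step, the rule by the count of molecules gives -13.7 kcal/mol; computed: -14.9 kcal/mol; 1.2 kcal/mol apart, inside the count's margin of 2.0 kcal/mol. By the class's rule the estimate is -31.8 kcal/mol plus 17.5 kcal/mol, or -14.3 kcal/mol: a gap of 0.6 kcal/mol to the computed -14.9 kcal/mol, inside that rule's margin of 1.0 kcal/mol; here the class's rule comes nearer.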